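`NC(=O)C(CC#Cc1n([C@H]2CCCNC2)c2nc(C(N)=O)cc(Cl)c2[c:5]1[Cl:1])(C)C.c1c[c:8]([O-:6])ccc1`

What does it cost to put O6 on C5 in place of Cl1?

Here is the step as drawn: `NC(=O)C(CC#Cc1n([C@H]2CCCNC2)c2nc(C(N)=O)cc(Cl)c2[c:5]1[Cl:1])(C)C.c1c[c:8]([O-:6])ccc1>>c1cccc[c:8]1[O:6][c:5]1c(C#CCC(C(N)=O)(C)C)n(c2nc(C(=O)N)cc(Cl)c12)[C@H]1CCCNC1.[Cl-:1]`.

As drawn, the step is an attack of an anionic nucleophile on a halogen-bearing aromatic carbon.

I begin with the bonds. Two bonds change as drawn: C5-O6 forms and C5-Cl1 breaks. Now the surroundings of C5. It belongs to the five-membered ring, and that ring also holds a ring nitrogen. One neighbour of C5 is the carbon that carries the alkyne chain. The other neighbour is a fusion carbon shared with the six-membered ring. That six-membered ring carries a ring nitrogen, an amide group and a second chlorine. This second chlorine bears no label, and I find it on the same carbon in the product. On the other side, O6 carries the negative charge of the phenoxide and is bonded to C8 of the benzene ring. In the product, O6 bridges C5 and C8.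

I have four questions now. How long are the two bonds at the saddle point? What are their bond orders? Which partner gives electrons? What is the barrier, and where does the step end?

Lengths come next. The optimised reactant has C5-Cl1 measuring 1.72 Å at the start of the path. The saddle point shows C5-O6 of length 1.72 Å and C5-Cl1 at 1.80 Å at the saddle point. The optimised product has C5-O6 of length 1.36 Å in the path's last minimum.

Next I want the bond orders. Here charges and Wiberg bond orders are from GFN2-xTB. The saddle point has a bond order of 0.53 for C5-O6 at the transition state and a bond order of 0.88 for C5-Cl1. O6 has one more bond to ask about, the one to C8. In the same picture, the calculation gives a bond order of 1.16 for C8-O6.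

I turn to the electrons. Which partner gives them? The phenoxide has given up charge at the saddle point. On the other side, the substrate has taken up charge at the transition state.

That settles the structure of the saddle point, and I move on to the cost.

Behind geometries and energies stands OrbMol v2 (a neural network potential).

One convention covers the energies: the measure is gas-phase electronic energy, from the complex of both partners, if nothing else is said.

For this step the calculation gives a barrier that comes to 22.8 kcal/mol. One starting conformer stands behind the barrier.

Where does the step end? In the product, O6 is bonded to C5 and Cl1 is a chloride ion, with a reaction energy that comes to -29.6 kcal/mol between the two end minima, the products lying together as one complex. The potential was trained to match ωB97M-V with def2-TZVPD. The energy of the saddle point was lowered by three tenths of a kcal/mol, to match DFT on steps of this kind.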